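`C[C:9]1=[C:5](C(=O)C(F)(F)F)[C@@H:8]2CC[C@H:1]1[C:3]2=[O:6]`

The reactant is a bridged bicycle, and the atoms around its carbonyl group carry distinct neighbours. The carbonyl carbon C3 spans the two ring-junction carbons C1 and C8, each of which carries one hydrogen. C1 and C8 are also linked by a chain of two methylene groups and by the double bond between C5 and C9. A methyl group stands on C9, next to C1, and a trifluoroacetyl group stands on C5, next to C8. The reaction as drawn is `C[C:9]1=[C:5](C(=O)C(F)(F)F)[C@@H:8]2CC[C@H:1]1[C:3]2=[O:6]>>C[C:9]1=[CH:1]CC[CH:8]=[C:5]1C(=O)C(F)(F)F.[C-:3]#[O+:6]`. The step drawn here, read from left to right, is a cheletropic loss of carbon monoxide from a cyclic ketone to a diene. Reading the two sides against each other, C8-C3 and C1-C3 break, and C3 leaves with O6 as carbon monoxide. C8-C5 and C9-C1 each rise to a double bond, C3-O6 rises to a triple bond, C5-C9 drops to a single bond, and a six-membered ring with two double bonds remains.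

The saddle point and the minima on both sides were optimised at B3LYP-D3(BJ)/def2-SVP in the gas phase, and every other level discussed is a single point on those geometries. Two questions are open. How high is the barrier at each level? What does the reaction energy come to at each?

Unless something else is named, an energy here is an electronic energy at B3LYP-D3(BJ)/def2-SVP in the gas phase, and a barrier is counted from the reactant at its lowest located minimum. For the step itself, the calculation finds a barrier of 35.6 kcal/mol in electronic energy above the reactant at its lowest located minimum at B3LYP-D3(BJ)/def2-SVP in the gas phase. Between reactant and products lies a reaction energy in electronic energy between the separate, relaxed molecules of the two sides at B3LYP-D3(BJ)/def2-SVP in the gas phase that comes to 15.3 kcal/mol.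

The first single point brings a barrier of 42.8 kcal/mol in electronic energy above the reactant at its lowest located minimum at PBE0-D3(BJ)/def2-SVP//B3LYP-D3(BJ)/def2-SVP in the gas phase. For the two sides of the step, it brings a reaction energy in electronic energy between the separate, relaxed molecules of the two sides at PBE0-D3(BJ)/def2-SVP//B3LYP-D3(BJ)/def2-SVP in the gas phase that comes to 26.0 kcal/mol. In electronic energy in the gas phase, the change from B3LYP-D3(BJ)/def2-SVP to PBE0-D3(BJ)/def2-SVP//B3LYP-D3(BJ)/def2-SVP raises the barrier, counted from the reactant at its lowest located minimum, by 7.2 kcal/mol.

The second single point yields a barrier of 40.5 kcal/mol in electronic energy above the reactant at its lowest located minimum at ωB97X-D/def2-TZVP//B3LYP-D3(BJ)/def2-SVP in the gas phase. Reactant and products are then separated by a reaction energy in electronic energy between the separate, relaxed molecules of the two sides at ωB97X-D/def2-TZVP//B3LYP-D3(BJ)/def2-SVP in the gas phase that comes to 13.2 kcal/mol. In electronic energy in the gas phase, the change from B3LYP-D3(BJ)/def2-SVP to ωB97X-D/def2-TZVP//B3LYP-D3(BJ)/def2-SVP raises the barrier, counted from the reactant at its lowest located minimum, by 4.9 kcal/mol.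

The third single point has a barrier of 35.3 kcal/mol in electronic energy above the reactant at its lowest located minimum at M06-2X/6-311+G(d,p)//B3LYP-D3(BJ)/def2-SVP in the gas phase. Alongside it stands a reaction energy in electronic energy between the separate, relaxed molecules of the two sides at M06-2X/6-311+G(d,p)//B3LYP-D3(BJ)/def2-SVP in the gas phase that comes to 9.3 kcal/mol. In electronic energy in the gas phase, the change from B3LYP-D3(BJ)/def2-SVP to M06-2X/6-311+G(d,p)//B3LYP-D3(BJ)/def2-SVP moves the barrier, counted from the reactant at its lowest located minimum, by 0.4 kcal/mol, which counts as about the same.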